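`O(c1[c:6]cc(cc1C(n1cncc1)=O)-c1ccc(cc1F)F)C[CH:7]=[CH2:2]`

How far apart are C6 and C7 at the transition state of this ring closure? We draw the step on the board: `O(c1[c:6]cc(cc1C(n1cncc1)=O)-c1ccc(cc1F)F)C[CH:7]=[CH2:2]>>c1n(C(=O)c2cc(-c3c(cc(F)cc3)F)c[c:6]3c2OC[C@@H:7]3[CH2:2])cnc1`. In kind, the step is a five-membered ring closure by an aryl radical on an allyl group.

Let us read the drawing slowly. C6 is a ring carbon that carries the unpaired electron and bears no substituent. One of its ring neighbours bears the ether oxygen, and that oxygen holds a methylene group joined to C7. C7 is the inner carbon of the allyl double bond, and C2 is its terminal carbon. On its other side, the oxygen-bearing ring carbon has a neighbour that carries the carbonyl group, whose carbon is joined to a nitrogen of an imidazole ring. A difluorophenyl group stands on the ring carbon opposite the oxygen-bearing one.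

The new bond C7-C6 forms. C2-C7 drops to a single bond, and in the product the unpaired electron sits on C2, a methylene carbon outside the new ring.

What do the two bonds look like at the saddle point? For the allyl double bond we have C2-C7 of length 1.32 Å at the path's reactant end. The computation returns C7-C6 measuring 2.31 Å in the transition state, alongside C2-C7 measuring 1.34 Å in the transition structure. The ring closure then gives C7-C6 of length 1.52 Å at the path's product end, beside a C2-C7 separation of 1.48 Å at the path's end.

How high is the climb, and where does the step finish? The source of the energies and coordinates is OrbMol v2, which is a neural network potential. For the energies, gas-phase free energy (Grimme's treatment of low modes, at 298 K and 1 atm) is meant, measured from the minimum at the start of the path. The closure of the ring has a 2.8 kcal/mol barrier. The step comes out with a reaction energy of -33.0 kcal/mol, from one end of the path to the other. The path was traced from one initial conformer. The potential aims to copy ωB97M-V in def2-TZVPD.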